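Drawn with labels on the reacting atoms, the two reactions are `COC(=O)OC/[C:5]([CH2:7]OC(=O)OC)=[O+:6]/[O-:4]>>COC(=O)OC/[C:5](=[CH:7]/OC(=O)OC)[O:6][OH:4]` and `CC/[C:5]([CH2:7]C)=[O+:6]/[O-:4]>>CC/[C:5](=[CH:7]/C)[O:6][OH:4]`.

Read from left to right, both reactions drawn here are of one class: each is a 1,4-shift of a hydrogen from the syn alkyl group of a carbonyl oxide to its end oxygen.

The single change between the two structures is one group: on C7, the methoxycarbonyloxy member, drawn first, carries a methoxycarbonyloxy group where the methyl member, drawn second, carries a methyl group. The drawing repeats that exchange on the other carbon attached to C5, which holds none of the reacting atoms, and each reactant therefore has two like arms on C5. Each reactant is a carbonyl oxide: C5 is double-bonded to O6, which carries the positive formal charge, and O6 is singly bonded to O4, which carries the negative one. C7 is bonded to C5 and holds H7. The bond changes are alike in both members. The H7-C7 bond breaks and the H7-O4 bond forms, in the same step. C7-C5 rises to a double bond and C5-O6 drops to a single bond. The changed group stands directly on C7, the atom that loses H7; it is bonded there through carbon in the methyl member and through oxygen in the methoxycarbonyloxy member. The products are vinyl hydroperoxides without formal charges: C5 is double-bonded to C7 and bears O6, O6 bears O4, and O4 bears the former H7. In each product C7 keeps the changed group and one hydrogen.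

For either member a barrier is the height above the reactant at its lowest located minimum; gaps of 1.0 kcal/mol or less are left uncalled; the level and the medium stay the same throughout: B3LYP-D3(BJ)/def2-SVP, in the gas phase; one set of geometries, from B3LYP-D3(BJ)/def2-SVP, serves both kinds of energy, and the harmonic frequencies come from there too; to get the zero-point-corrected energy, the harmonic vibrations' zero-point energy is added to the electronic energy.

The methoxycarbonyloxy member's barrier stands at 25.7 kcal/mol and the methyl member's at 18.8 kcal/mol in electronic energy; the methyl member's is the lower by 6.9 kcal/mol.

The methoxycarbonyloxy member comes to a barrier of 22.9 kcal/mol in the zero-point-corrected energy, the methyl member to one of 16.4 kcal/mol; between the two lies a gap of 6.5 kcal/mol, the methyl member being the lower.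

Going from electronic energy to the zero-point-corrected energy, the barrier of the methoxycarbonyloxy member moves by -2.8 kcal/mol, that of the methyl member by -2.4 kcal/mol; taken as the methyl member's barrier less the methoxycarbonyloxy member's, the gap is -6.9 kcal/mol in electronic energy and -6.5 kcal/mol in the zero-point-corrected energy, a move of 0.4 kcal/mol.

Across 82 counted pairs of 38 reactions in this class, the same change of the kind of energy moves a barrier by 2.7 kcal/mol in the median and a pair's gap by 0.2 kcal/mol, sizes without sign; eight of ten gaps move by 0.4 kcal/mol or less; of the 54 pairs whose gap is called in electronic energy, the order is kept in the zero-point-corrected energy by 52, turned round by none and too close to call for 2; this pair is one of those counted.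

Where a further pair of the class comes in, the gap in electronic energy stands for the gap in the zero-point-corrected energy, give or take 0.4 kcal/mol in eight cases of ten; a single barrier is another matter: its median move, 2.7 kcal/mol, is at least twice the gap's, 0.2 kcal/mol; the 0.4 kcal/mol comes from the spread of the gaps' moves and holds nothing of the error of the harmonic treatment.

Worked on this pair: a move of 0.4 kcal/mol, within the 0.4 kcal/mol that eight of ten keep; the order of the two holds, with the methyl member the lower in electronic energy as in the zero-point-corrected energy.

How often such an estimate holds was counted on some computed cases of the class; for further cases it may hold less often.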